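`Cl[C:4][CH2:3]C1CC1`

Look at one thing only: the ring on C3. In one structure C3 carries a cyclopropyl group, in the other a cyclopentyl group, and the rest of the molecule is the same in both. The cyclopropyl group is a three-membered ring of carbon, the cyclopentyl group a five-membered one. Here is the cyclopropyl reaction as drawn, `Cl[C:4][CH2:3]C1CC1>>Cl/[CH:4]=[CH:3]/C1CC1`, and here is its cyclopentyl partner, `Cl[C:4][CH2:3]C1CCCC1>>Cl/[CH:4]=[CH:3]/C1CCCC1`.

What can you read off these drawings? C4 carries the chlorine and has C3 as its only other neighbour: it is a carbene carbon. C3 starts with two hydrogens, H3 among them, and ends with one. C4 starts with none and ends with the former H3. H3-C4 forms, H3-C3 breaks, and C3-C4 rises to a double bond. Every bond inside the ring is drawn alike on both sides.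

Where does the change sit, then? Directly on C3, an atom that loses a bond in this step. That leaves three open questions for you. Does the size of the ring touch the barrier? What do the two transition states look like? And where does the step end?

Take the barrier. What follows is electronic energy at ωB97M-V/def2-TZVP on geometries from B3LYP-D3(BJ)/def2-SVP in the gas phase, with each barrier counted from the minimum at the reactant end of the path, wherever nothing else is named. In the calculation, from the cyclopentyl member to the cyclopropyl member the barrier in electronic energy above the minimum at the reactant end of the path at ωB97M-V/def2-TZVP//B3LYP-D3(BJ)/def2-SVP in the gas phase goes down by 1.1 kcal/mol, from 8.6 kcal/mol to 7.5 kcal/mol.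

Now to the transition states, and for those you need a yardstick: by bond order is meant the Wiberg bond order in the IAO basis, at B3LYP-D3(BJ)/def2-SVP. Where on the path do they stand? The transition state is central in both members.

Now the bonds, one at a time. The group stands on C3. The bond to ask about next is H3-C3. How far has it gone in the cyclopropyl member, and how far in the cyclopentyl member? Then move across to H3-C4, on the carbon that bears the chlorine. How far has that bond come in each member? And how evenly do the two bonds change? Here the calculation finds that the two members are about the same in the mean share of their change in bond order that the two forming and breaking bonds have made, the share of its change in bond order that H3-C4 has made, the share of its change in bond order that H3-C3 has made and the synchronicity, all at the transition state.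

What about the energy of the whole step? The reaction energy in electronic energy between the minima at the two ends of the path at ωB97M-V/def2-TZVP//B3LYP-D3(BJ)/def2-SVP in the gas phase for the cyclopentyl member, -58.1 kcal/mol, and that for the cyclopropyl member, -58.1 kcal/mol, are about the same.

Go back to the barrier once more, this time with the method that gave the geometries, and read the two values against those you already have. That method gives a barrier of 8.0 kcal/mol in electronic energy above the minimum at the reactant end of the path at B3LYP-D3(BJ)/def2-SVP in the gas phase for the cyclopropyl member. Beside it stands a barrier of 9.5 kcal/mol in electronic energy above the minimum at the reactant end of the path at B3LYP-D3(BJ)/def2-SVP in the gas phase for the cyclopentyl member.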